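In `COc1ccccc1[C:3]1=[CH:1][CH:9]=[CH:7][C@@:2]1(C)[CH:8]=O>>COc1ccccc1[C@:3]1([CH:8]=O)[CH:1]=[CH:9][CH:7]=[C:2]1C`, C8-C3 forms. C8-C2 breaks in the same step. C8 is the formyl carbon, and it keeps its oxygen and its hydrogen throughout.

Now the ring, as drawn in `COc1ccccc1[C:3]1=[CH:1][CH:9]=[CH:7][C@@:2]1(C)[CH:8]=O`. It is a cyclopentadiene of five carbons; going round, they run C2, C3, C1, C9, C7 and back to C2. C2 is the saturated ring carbon: it carries a methyl group and the formyl group, and it has no hydrogen. C3 carries the aryl group, a phenyl ring with a methoxy group ortho to the point of attachment. C1, C9 and C7 each carry one hydrogen. The double bonds sit at C3-C1 and C9-C7, with the single bond C1-C9 between them, and C2-C7 is single as well.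

Track it atom by atom. C3 and C2 are neighbours, so the formyl group moves across one ring bond, and the bond joining those two ring atoms is single on both sides of the arrow. C3 already has its aryl group and its two ring neighbours, so once it takes C8, C3-C1 drops to a single bond. C1 then needs a new partner, and C1-C9 rises to a double bond. C9-C7 drops to a single bond, and C2-C7 rises to a double bond, which gives C2 its fourth bond back.

That leads to `COc1ccccc1[C@:3]1([CH:8]=O)[CH:1]=[CH:9][CH:7]=[C:2]1C`, again a cyclopentadiene of five carbons. Its saturated ring carbon is now C3, carrying the aryl group and the formyl group, and C2 is a doubly bonded ring carbon with the methyl group as its one substituent. The stereocentre as drawn has passed from C2 to C3. Of the six bonds that change, two are made or broken and four change order.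

How high is the saddle point of this migration?

No structure was relaxed in a solvent: each number there rests on single points at the gas-phase geometries and is set against the gas phase; energies are electronic, at B3LYP-D3(BJ)/def2-SVP, the barrier counted from the minimum at the reactant end of the path; 0.5 kcal/mol or less counts as about the same.

The calculation gives a barrier of 17.7 kcal/mol in the gas phase.

In the conductor-like model acetonitrile lowers the barrier by 0.3 kcal/mol and toluene lowers it by 0.1 kcal/mol: both count as about the same as in the gas phase.

In SMD acetonitrile lowers the barrier by 0.3 kcal/mol and toluene leaves it unchanged to the tenth of a kcal/mol: both count as about the same as in the gas phase.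

Which of the two continuum models is used, the conductor-like one or SMD, moves the barrier by no more than 0.5 kcal/mol for either solvent.

By charge is meant the IAO charge.

The labelled atoms are the ring carbons C1, C2, C3, C7 and C9 and the formyl carbon C8: at them C8-C3 forms, C8-C2 breaks, C2-C7 and C1-C9 rise to double bonds, and C3-C1 and C9-C7 drop to single bonds.

Signs aside, the labelled atoms bear about as much charge at the transition state as at the reactant end of the path.

Of every 100 steps computed alike whose labelled atoms bear about as much charge, signs aside, at the transition state, acetonitrile in the conductor-like model lowers the barrier in 46, leaves it about the same in 36 and raises it in 18: this step is one of the 36 with about the same barrier; in SMD acetonitrile leaves this step's barrier about the same.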